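Study notes on this step, reading the groups off the drawing: `COC(=O)O[C:3]1=[C:1](C)[C:6](=[O:2])[C:5](=[O:4])[O:9]1>>COC(=O)O[C:3]([C:1](C)=[C:6]=[O:2])=[O:9].[C-:5]#[O+:4]`. C3 carries the carbonate group through an oxygen outside the ring, C1 carries a methyl group, and C6 and C5 each carry a carbonyl oxygen, O2 and O4. As drawn, from left to right, this step is a loss of carbon monoxide from a furan-2,3-dione to an alpha-oxoketene. On the left stands one molecule, a five-membered ring with a single oxygen among its ring atoms and two adjacent carbonyl groups. On the right stand two molecules: the open-chain alpha-oxoketene `COC(=O)O[C:3](=[O:9])[C:1](C)=[C:6]=[O:2]` and carbon monoxide `[C-:5]#[O+:4]`. Two bonds break, O9-C5 and C5-C6, and both belong to the ring. C5 departs carrying O4 alone. No bond forms between atoms that were apart in the reactant; the remaining changes lie between atoms already bonded. C5-O4 rises to a triple bond, and the drawing gives C5 a formal negative charge and O4 a formal positive charge. O9-C3 rises to a double bond, and O9 becomes a terminal carbonyl oxygen. C1-C3 drops to a single bond. C6-C1 rises to a double bond, and C6 becomes the central carbon of the ketene unit, doubly bonded on both sides. In the open chain, C1 links C3 to C6.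

In this class one molecule becomes two; for both reaction energies the reactant side's energy is taken off the product side's: a difference between the separate, relaxed molecules of the two sides; the geometries, the harmonic frequencies and the energies all come from one level, B3LYP-D3(BJ)/def2-SVP in the gas phase. The correction of this step is -3.9 kcal/mol: its reaction energy is 11.3 kcal/mol in electronic energy and 7.4 kcal/mol with zero-point energy. Splitting one molecule into two turns some vibrations into free motion; each vibration holds zero-point energy even at absolute zero, and the product side carries less of that energy. Whatever the class, over 8,144 computed steps in which one molecule becomes two, the largest with 24 non-hydrogen atoms, the corrections centre on a median of -3.8 kcal/mol, with four in five between -5.0 kcal/mol and -2.4 kcal/mol; so a step of no known class is estimated by its electronic reaction energy less 3.8 kcal/mol, with 1.4 kcal/mol as the margin. Counting this class alone, 350 steps give a median correction of -4.3 kcal/mol, four in five between -4.5 kcal/mol and -3.9 kcal/mol; the step told here stands at the upper end of that range. For a further step of the class: take 4.3 kcal/mol off its electronic reaction energy to obtain the one with zero-point energy; margin 0.4 kcal/mol, that range's farthest reach from its median; both margins are on the correction between the two kinds of energy, neither on the level's own error. The coarser rule, worked on this step, gives 7.5 kcal/mol where the calculation has 7.4 kcal/mol: 0.1 kcal/mol apart, inside the coarser rule's margin of 1.4 kcal/mol. By the class's rule the estimate is 11.3 kcal/mol less 4.3 kcal/mol, or 7.0 kcal/mol: a gap of 0.4 kcal/mol to the computed 7.4 kcal/mol, inside that rule's margin of 0.4 kcal/mol; of the two the rule by the count of molecules lands nearer.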